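The starting pair is `CC(C)=C(C)N` and `CC#N`, and in labelled form the step is `C[C:8](C)=[C:2](N)[CH3:9].C[C:7]#[N:6]>>C/[C:7](=[N:6]/[H])[C:8](C)(C)[C:2](N)=[CH2:9]`. C8 carries two methyl groups and is doubly bonded to C2. C2 bears an amino group and the methyl carbon C9, and H9 is one of the hydrogens on C9. In the nitrile, C7 carries a methyl group and is triply bonded to N6.

Which bonds must change can be read from the two sides of the arrow. C8-C7 forms and N6-H9 forms, while C9-H9 breaks. C8-C2 drops to a single bond, C2-C9 rises to a double bond, and the triple bond of the nitrile becomes the double bond of an imine. The reacting atoms C7, C8, C2, C9, H9 and N6 form a ring of six atoms at the transition state.

What would one expect of such a ring? The forecaster reasoned that the amino group on C2 makes C8 rich in electrons, and it reasoned that the carbon-carbon contact would therefore run ahead of the hydrogen shift. For H9 itself it expected the old bond to carbon to give way before the new bond to nitrogen closes. The forecaster thought that the nitrile is a poor partner, with a strong triple bond and a linear carbon that would have to bend. It also expected the two methyl groups on C8 to get in the way of the incoming nitrile. Against this the forecaster argued that the amino group would steady positive charge growing at C2, and it judged that the overall conversion should release some energy. From this balance it guessed the height of the barrier, a transition state of central position, and a single stage with no intermediate.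

Two conventions come before the numbers: what follows is electronic energy at B3LYP-D3(BJ)/def2-SVP in the gas phase wherever nothing else is named, with each barrier counted from the complex of the two partners, and bond orders are Wiberg bond orders in the IAO basis.

Where do the atoms stand on the way up? The contact between C8 and C7 and the place of H9 between C9 and N6 are the things to look at: at 49% of the stretch of the path in which the bonds change the electronic energy at B3LYP-D3(BJ)/def2-SVP in the gas phase is 32.2 kcal/mol above the complex of the two partners, with C8-C7 at 2.04 Å (bond order 0.37), N6-H9 at 1.61 Å (0.20), C9-H9 at 1.17 Å (0.71).

How high is the top? The calculation finds a barrier of 34.4 kcal/mol in electronic energy above the complex of the two partners at B3LYP-D3(BJ)/def2-SVP in the gas phase. On the same geometry, the second method gives a barrier of 40.8 kcal/mol in electronic energy above the complex of the two partners at ωB97M-V/def2-TZVP//B3LYP-D3(BJ)/def2-SVP in the gas phase. As to that height, the blind forecast of 33.0 kcal/mol for the barrier in electronic energy above the complex of the two partners at B3LYP-D3(BJ)/def2-SVP in the gas phase was 1.4 kcal/mol too low, which counts as a hit.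

Where on the path is the top? The transition state comes at 59% of the stretch of the path in which the bonds change. The blind forecast that the transition state would be central holds: judged by how far the bond changes have come, the transition state is central.

Beyond the top the question is to which atom H9 now belongs, and here at 76% of the stretch of the path in which the bonds change the electronic energy at B3LYP-D3(BJ)/def2-SVP in the gas phase is 20.1 kcal/mol above the complex of the two partners, with C8-C7 at 1.82 Å (bond order 0.76), N6-H9 at 1.06 Å (0.78), C9-H9 at 1.74 Å (0.12).

Does anything interrupt the path between its two ends? On its shape: the blind forecast that the path would run in one stage holds: the path runs in one stage.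

What remains is the sequence of the bond changes. For the two new bonds, along the path C8-C7 and N6-H9 change together. Concerning the two bonds of H9, the blind forecast that C9-H9 would change before N6-H9 along the path stays open: the calculation does not settle it.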